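In `CC(=O)N(C)[C@@H:2]1[CH2:6][C@H:4]2[CH:11]=[CH:3][C@@H:5]1[CH:1]=[CH:7]2>>CC(=O)N(C)[CH:2]=[CH2:6].[cH:4]1[cH:11][cH:3][cH:5][cH:1][cH:7]1`, two bonds have to break, C4-C6 and C5-C2, and every bond on the product side joins atoms that are already bonded in the reactant. As drawn, from left to right, this step is a retro-Diels-Alder loss of an alkene from a bicyclooctadiene to an arene. The reactant `CC(=O)N(C)[C@@H:2]1[CH2:6][C@H:4]2[CH:11]=[CH:3][C@@H:5]1[CH:1]=[CH:7]2` contains a six-membered carbon ring with two double bonds, and a two-carbon bridge spans that ring. The ring runs through C4, C11, C3, C5, C1 and C7, with C11-C3 and C1-C7 as its double bonds. C4 and C5 are the bridgeheads, and each bears one hydrogen. In the bridge, C6 is a methylene attached to C4, while C2 is attached to C5 and bears one hydrogen and the amide nitrogen. That nitrogen also carries a methyl group and an acetyl group. On the product side, the bridge is the separate molecule `[CH2:6]=[CH:2]N(C)C(C)=O`, in which C2-C6 rises to a double bond and C6 is a methylene end. The former ring is `[cH:4]1[cH:11][cH:3][cH:5][cH:1][cH:7]1`, benzene. In it, C4-C11, C4-C7, C3-C5 and C5-C1 gain double-bond character, and C11-C3 and C1-C7 are ring bonds of benzene. By reaction energy is meant the difference between the separate, relaxed molecules of the two sides; only the level of the energy changes: the geometries are those of B3LYP-D3(BJ)/def2-SVP; electronic energies in the gas phase are used throughout. This step's reaction energy reads -22.2 kcal/mol at B3LYP/def2-SVP and -12.2 kcal/mol at B3LYP-D3(BJ)/def2-SVP; that is a shift of +10.0 kcal/mol. Among the 149 steps counted for this class, the median shift is +8.0 kcal/mol and eight of ten fall between +7.2 kcal/mol and +9.4 kcal/mol; this step is among those counted and lies over that span. As to a further step of the class, the estimate of the reaction energy at B3LYP-D3(BJ)/def2-SVP is the value at B3LYP/def2-SVP plus 8.0 kcal/mol, allowing 1.4 kcal/mol, that span's farthest reach from its median; what the margin covers is the shift's spread among the counted steps, not the error of either level. This step by the rule: -22.2 kcal/mol plus 8.0 kcal/mol comes to -14.2 kcal/mol, where B3LYP-D3(BJ)/def2-SVP gives -12.2 kcal/mol, a gap of 2.0 kcal/mol, outside the margin.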